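The reaction as drawn is `CC[N:1]=[N+:5]=[N-:9].C[C:6]#[C:7]c1cccnc1>>CC[n:1]1[n:5][n:9][c:7](-c2cccnc2)[c:6]1C`. Ethyl azide, `CC[N:1]=[N+:5]=[N-:9]`, carries its ethyl group on N1, and its nitrogen chain runs N1, N5, N9. The alkyne `C[C:6]#[C:7]c1cccnc1` carries a methyl group on C6 and a 3-pyridyl group on C7. In the other member the alkyne is `C[C:6]#[C:7]C(F)F`, with the same methyl group on C6 and a difluoromethyl group on C7. Two bonds form, N1-C6 and N9-C7, and a five-membered ring closes. The one change sits on C7, an atom that gains a bond. Nothing else differs between the two members.

What should that change do to the barrier? The forecaster reasoned that the two fluorines would pull on C7 and lower the acceptor orbital of the alkyne. It argued that the difluoromethyl group would have no conjugation to lose on bending. The 3-pyridyl group should also pull electron density, and part of its conjugation would have to be surrendered as C7 bends. The forecaster expected the difluoromethyl member to have the slightly lower barrier because both groups should pull the same way. It guessed a figure for the gap as well.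

Energies are given in electronic energy at ωB97M-V/def2-TZVP//B3LYP-D3(BJ)/def2-SVP in the gas phase, unless something else is named, and a barrier is counted from the complex of the two partners. The blind forecast that the difluoromethyl member would have the lower barrier holds: the barrier in electronic energy above the complex of the two partners at ωB97M-V/def2-TZVP//B3LYP-D3(BJ)/def2-SVP in the gas phase for the 3-pyridyl member, 25.9 kcal/mol, is higher than that for the difluoromethyl member, 23.4 kcal/mol. The blind forecast of 1.5 kcal/mol for the gap by which the difluoromethyl member would lie below the other, both barriers taken in electronic energy above the complex of the two partners at ωB97M-V/def2-TZVP//B3LYP-D3(BJ)/def2-SVP in the gas phase, came out 1.0 kcal/mol too small, which counts as a hit.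

How do the two barriers stand in the calculation? The barrier in electronic energy above the complex of the two partners at ωB97M-V/def2-TZVP//B3LYP-D3(BJ)/def2-SVP in the gas phase of the 3-pyridyl member lies 2.5 kcal/mol above that of the difluoromethyl member.

What about the transition states? The bond to look at is N9-C7, which ends on the atom bearing the varied group. N9-C7 at the transition state of the 3-pyridyl member, 2.22 Å, is longer than that bond at the transition state of the difluoromethyl member, 2.18 Å. The other new bond is N1-C6, on the methyl side. By bond order is meant the Wiberg bond order in the IAO basis, at B3LYP-D3(BJ)/def2-SVP. The two members are about the same in the N1-C6 distance, the mean share of their change in bond order that the two forming bonds have made and the synchronicity, all at the transition state. Within each member, N1-C6 and N9-C7 are about equally far along at the transition state of the 3-pyridyl member, and N9-C7 and N1-C6 are about equally far along at the transition state of the difluoromethyl member. The transition state is early in both members.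

Where does the step end? The reaction energy in electronic energy between the minima at the two ends of the path at ωB97M-V/def2-TZVP//B3LYP-D3(BJ)/def2-SVP in the gas phase for the difluoromethyl member, -73.6 kcal/mol, is lower than that for the 3-pyridyl member, -69.6 kcal/mol.

What do the two members show with the method of the geometry alone? The 3-pyridyl member has a barrier of 22.3 kcal/mol in electronic energy above the complex of the two partners at B3LYP-D3(BJ)/def2-SVP in the gas phase for the 3-pyridyl member. The difluoromethyl member comes to a barrier of 20.8 kcal/mol in electronic energy above the complex of the two partners at B3LYP-D3(BJ)/def2-SVP in the gas phase for the difluoromethyl member.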